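In `CC(=O)[CH:7]=[N+:9]=[N-:1].C1COC([C:6]#[N:2])O1>>CC(=O)[C@H:7]1[N:9]=[N:1][N:2]=[C:6]1C1OCCO1`, the bonds that have to be made are C7-C6 and N1-N2, and no drawn bond breaks outright. The step drawn here, read from left to right, is a 1,3-dipolar cycloaddition of a diazo compound to a nitrile.

The diazo partner on the left, `CC(=O)[CH:7]=[N+:9]=[N-:1]`, is a diazo ketone: C7 bears one hydrogen and an acetyl group and is doubly bonded to N9, which carries a formal positive charge, while the terminal N1 carries a formal negative charge. The other molecule, `[N:2]#[C:6]C1OCCO1`, holds a cyano group, with C6 triply bonded to N2. C6 is attached to the carbon that stands between the two oxygens of a five-membered dioxolane ring, and that ring carbon bears one hydrogen.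

The product side is a single molecule, `CC(=O)[C@H:7]1[N:9]=[N:1][N:2]=[C:6]1C1OCCO1`. C7-N9 drops to a single bond, and C6-N2 drops to a double bond. The new ring has five atoms, C7, N9, N1, N2 and C6, with its three nitrogens in an unbroken row and a double bond between N9 and N1. C7 is now a stereocentre, drawn as one configuration, with single bonds to C6, N9, the acetyl carbon and its hydrogen. The product has no formal charges.

The geometries come from B3LYP-D3(BJ)/def2-SVP and stay the same at both levels; a reaction energy is the difference between the separate, relaxed molecules of the two sides; the energies are electronic, in the gas phase. From M06-2X/def2-TZVP to ωB97M-V/def2-TZVP this step's reaction energy goes from -7.7 kcal/mol to -12.8 kcal/mol, a shift of -5.1 kcal/mol. Over 63 counted steps of this class, the median shift is -4.5 kcal/mol and eight of ten fall between -5.3 kcal/mol and -3.9 kcal/mol; this step is among those counted and lies inside that span. With a further step of this class in hand, the reaction energy at ωB97M-V/def2-TZVP is estimated as the one at M06-2X/def2-TZVP less 4.5 kcal/mol, allowing 0.8 kcal/mol (how far that span reaches from its median); the margin tells how well the one level can stand in for the other in this class, not how accurate either is. For this step the rule yields -7.7 kcal/mol less 4.5 kcal/mol, that is -12.2 kcal/mol; at ωB97M-V/def2-TZVP the calculation gives -12.8 kcal/mol; the two values lie 0.6 kcal/mol apart, inside the margin.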